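Question: how high is the barrier of the step below, and which number does that word stand for?

The step is `F[Si:3](F)(F)[CH2:2]/[CH:6]=[CH:5]/C1CCCC1>>F[Si:3](F)(F)[C@H:5](C1CCCC1)[CH:6]=[CH2:2]`. On the left, Si3 carries three fluorine atoms and is bonded to the methylene end C2; C2 is joined to C6, and a double bond links C6 to C5, which bears the cyclopentyl group. On the right, Si3 is bonded to C5, which still bears the cyclopentyl group, and the double bond lies between C2 and C6. The Si3-C5 bond forms and the Si3-C2 bond breaks. C2-C6 rises to a double bond and C6-C5 drops to a single bond. As drawn, from left to right, this step is a 1,3-silyl shift of an allylsilane.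

How high does the saddle point between these two minima lie, and how far does that figure depend on the kind of energy and on the level? Energies are given in electronic energy at ωB97M-V/def2-TZVP//B3LYP-D3(BJ)/def2-SVP in the gas phase, unless something else is named, and a barrier is counted from the minimum at the reactant end of the path. For this step the calculation finds a barrier of 46.6 kcal/mol in electronic energy above the minimum at the reactant end of the path at ωB97M-V/def2-TZVP//B3LYP-D3(BJ)/def2-SVP in the gas phase.

The kind of energy comes first. With zero-point energy, the same saddle point stands at a barrier of 45.8 kcal/mol in electronic energy with zero-point energy above the minimum at the reactant end of the path at ωB97M-V/def2-TZVP//B3LYP-D3(BJ)/def2-SVP in the gas phase. Enthalpy comes next, with a barrier of 45.3 kcal/mol in enthalpy above the minimum at the reactant end of the path at ωB97M-V/def2-TZVP//B3LYP-D3(BJ)/def2-SVP in the gas phase. Going from electronic energy to enthalpy at B3LYP-D3(BJ)/def2-SVP in the gas phase lowers the barrier, counted from the minimum at the reactant end of the path, by 1.3 kcal/mol.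

The free energy of activation is the difference in free energy between the saddle point and the reactant minimum. In the harmonic treatment the saddle point stands at a barrier of 47.7 kcal/mol in free energy (harmonic, 1 atm) above the minimum at the reactant end of the path at ωB97M-V/def2-TZVP//B3LYP-D3(BJ)/def2-SVP in the gas phase. Going from electronic energy to free energy (harmonic, 1 atm) at B3LYP-D3(BJ)/def2-SVP in the gas phase raises the barrier, counted from the minimum at the reactant end of the path, by 1.1 kcal/mol. Treating the low modes after Grimme brings a barrier of 46.8 kcal/mol in free energy (low modes after Grimme, 1 atm) above the minimum at the reactant end of the path at ωB97M-V/def2-TZVP//B3LYP-D3(BJ)/def2-SVP in the gas phase. The other standard state brings a barrier of 47.7 kcal/mol in free energy (harmonic, 1 M) above the minimum at the reactant end of the path at ωB97M-V/def2-TZVP//B3LYP-D3(BJ)/def2-SVP in the gas phase for the harmonic treatment. With the low modes after Grimme, the same standard state brings a barrier of 46.8 kcal/mol in free energy (low modes after Grimme, 1 M) above the minimum at the reactant end of the path at ωB97M-V/def2-TZVP//B3LYP-D3(BJ)/def2-SVP in the gas phase.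

What happens when the geometries stay and the level of the energy is exchanged? With the saddle point and the minima on both sides kept as optimised at B3LYP-D3(BJ)/def2-SVP, the barrier in electronic energy above the minimum at the reactant end of the path in the gas phase comes to 45.8 kcal/mol at B3LYP-D3(BJ)/def2-SVP, 47.1 kcal/mol at B3LYP-D3(BJ)/6-31G(d), 45.2 kcal/mol at M06-2X/6-311+G(d,p), 47.4 kcal/mol at ωB97X-D/6-311+G(d,p) and 46.6 kcal/mol at ωB97M-V/def2-TZVP. Taking the levels one at a time, from B3LYP-D3(BJ)/def2-SVP to B3LYP-D3(BJ)/6-31G(d)//B3LYP-D3(BJ)/def2-SVP the barrier, counted from the minimum at the reactant end of the path, rises by 1.3 kcal/mol; both barriers are in electronic energy in the gas phase. Next, from B3LYP-D3(BJ)/def2-SVP to M06-2X/6-311+G(d,p)//B3LYP-D3(BJ)/def2-SVP the barrier, counted from the minimum at the reactant end of the path, moves by 0.6 kcal/mol, which counts as about the same; both barriers are in electronic energy in the gas phase. Finally, from B3LYP-D3(BJ)/def2-SVP to ωB97X-D/6-311+G(d,p)//B3LYP-D3(BJ)/def2-SVP the barrier, counted from the minimum at the reactant end of the path, rises by 1.6 kcal/mol; both barriers are in electronic energy in the gas phase.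

Where does the step lead? The step shows a reaction energy of 1.9 kcal/mol in electronic energy between the minima at the two ends of the path at B3LYP-D3(BJ)/def2-SVP in the gas phase. It also shows a reaction energy of 3.2 kcal/mol in electronic energy between the minima at the two ends of the path at ωB97M-V/def2-TZVP//B3LYP-D3(BJ)/def2-SVP in the gas phase.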